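A: Start with the reactant, `C[CH:8]([N:6]=[O:2])[C:1](N)=O`. C8 carries a methyl group, a hydrogen, the nitroso nitrogen N6 and the amide carbon C1. N6 is doubly bonded to O2. C1 keeps its own oxygen and its amino group throughout.

B: And the product is `C/[CH:8]=[N+:6](/[O-:2])[C:1](N)=O`. There C1 sits on N6, which now bears a formal positive charge, and O2 bears the negative one.

A: So the carbamoyl group moves from carbon to the neighbouring nitrogen. C8-C1 breaks. C1-N6 forms. As drawn, C8-N6 rises to a double bond. N6-O2 drops to a single bond.

B: C1, C8 and N6 are the three atoms that make up a ring at the transition state, and N6-O2 lies outside that ring. What is open, then?

A: Where on the path does the transition state lie? How far has each of the two bonds to C1 come at the points we look at? How high is the barrier?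

B: Conventions before any number.

A: For the energies: unless something else is named, an energy here is an electronic energy at B3LYP-D3(BJ)/def2-SVP in the gas phase, and a barrier is counted from the minimum at the reactant end of the path. For the rest, the charges are IAO charges and the bond orders are of Wiberg's kind, in the IAO basis.

B: Go to the reactant end of the stretch. Look at how close C1 stands to N6 there and at what holds it to C8.

A: 2% into the stretch of the path in which the bonds change, the electronic energy at B3LYP-D3(BJ)/def2-SVP in the gas phase stands at 10.9 kcal/mol above the minimum at the reactant end of the path; C1-N6 is 2.20 Å long (bond order 0.04), C8-C1 is 1.61 Å long (0.85).

B: Does the path pause anywhere between this point and the product end?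

A: According to the calculation, the path runs in one stage.

B: Then the top. Where is it?

A: On the computed path the transition state comes at 56% of the stretch of the path in which the bonds change. As for its character, judged by how far the bond changes have come, the transition state is central.

B: And the two bonds to C1, taken one by one?

A: C8-C1 is half changed at 46% of the stretch of the path in which the bonds change. For the other bond, C1-N6 is half changed at 56% of that stretch.

B: Now a point beyond the top. The thing to look at is again C1 between its two partners: the distance to C8, the distance to N6, and the two bond orders.

A: 77% into the stretch of the path in which the bonds change, the electronic energy at B3LYP-D3(BJ)/def2-SVP in the gas phase stands at 38.2 kcal/mol above the minimum at the reactant end of the path; C1-N6 is 1.68 Å long (bond order 0.64), C8-C1 is 2.18 Å long (0.13).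

B: That leaves the height of the climb itself.

A: The path's own top gives a barrier of 45.8 kcal/mol in electronic energy above the minimum at the reactant end of the path at B3LYP-D3(BJ)/def2-SVP in the gas phase.

B: Is there a second opinion on the same geometries?

A: Yes, a single-point energy yields a barrier of 50.4 kcal/mol in electronic energy above the minimum at the reactant end of the path at ωB97M-V/def2-TZVP//B3LYP-D3(BJ)/def2-SVP in the gas phase.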